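The bonds to be made and broken can be read off `CO[B:3](OC)[CH2:2]/[CH:4]=[CH:8]/Cl.c1csc([CH:9]=[O:1])c1>>CO[B:3](OC)[O:1][C@H:9](c1cccs1)[C@H:8](Cl)[CH:4]=[CH2:2]`: C8-C9 and B3-O1 form, and C2-B3 breaks. As drawn, from left to right, this step is an allylboration of an aldehyde.

What are the two molecules? `CO[B:3]([CH2:2]/[CH:4]=[CH:8]/Cl)OC` is a boronic ester: B3 carries two methoxy groups and the methylene carbon C2, and C2 is joined to C4 of a double bond between C4 and C8, drawn trans. C8, at the end of this three-carbon chain, bears a chlorine and a hydrogen. `[O:1]=[CH:9]c1cccs1` is an aldehyde: O1 is its carbonyl oxygen, and its carbonyl carbon C9 bears one hydrogen and stands on a thiophene ring, at the ring carbon next to sulfur.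

What becomes of the multiple bonds? C8-C4 drops to a single bond, C4-C2 rises to a double bond, and O1-C9 drops to a single bond. At the saddle point of the calculation, the reacting atoms form a ring of six atoms, a chair.

What is new in the product? It has two neighbouring stereocentres, C8 and C9. C8 bears the chlorine and a vinyl group that ends in the methylene C2, C9 bears the thiophene ring and O1, and B3 now bears three oxygens, as a borate ester.

Counted from the separated molecules: electronic energies, gas phase, geometries from B3LYP-D3(BJ)/def2-SVP throughout. -12.9 kcal/mol: by so much this step's barrier moves from B3LYP/def2-SVP, 15.5 kcal/mol, to B3LYP-D3(BJ)/def2-SVP, 2.6 kcal/mol. Eight of ten of the 56 steps of its class computed alike show a move between -10.1 kcal/mol and -7.9 kcal/mol, with a median of -9.2 kcal/mol: this step lies under the lower end of that span. For a next step computed alike expect the barrier at B3LYP-D3(BJ)/def2-SVP within 1.3 kcal/mol of its barrier at B3LYP/def2-SVP plus the class's median: eight of ten or more of the counted steps lay inside. Left as it stands, this step's 15.5 kcal/mol at B3LYP/def2-SVP lies 12.9 kcal/mol from its barrier at B3LYP-D3(BJ)/def2-SVP; the class's median added gives a sum of 6.3 kcal/mol, 3.7 kcal/mol away: outside the allowance. This step is itself among the 56 steps counted. This step's barrier is better taken from ωB97M-V/def2-TZVP, which on the same geometries gives 11.3 kcal/mol.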